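I read the drawing before anything else: `CC(=O)/[CH:6]=[N+:2](/C)[O-:9].C1CC1[N:7]=[CH2:8]>>CC(=O)[C@H:6]1[N:2](C)[O:9][CH2:8][N:7]1C1CC1`. C6 carries a carbonyl group and a hydrogen, and it is double-bonded to N2. N2 carries a methyl group and O9, with a positive formal charge on N2 and a negative one on O9. On the other molecule, N7 carries a cyclopropyl group and is double-bonded to C8, a methylene end. As drawn, from left to right, this step is a 1,3-dipolar cycloaddition of a nitrone to an imine.

Two bonds form, C6-N7 and O9-C8. C6-N2 drops to a single bond, and N7-C8 drops to a single bond. The product holds a ring of five atoms: C6, N2, O9, C8 and N7. Its carbonyl group stays on C6 and its cyclopropyl group stays on N7.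

Now the path between the two sides. The saddle point and the minima on both sides were optimised at B3LYP-D3(BJ)/def2-SVP. That saddle point is endo, with the carbonyl group on C6 s-trans to the reacting C6-N2 double bond, and at it the reacting atoms form a ring of five atoms. Every other level I use is a single point on those geometries.

I have three things to settle. What does each other level do to the barrier? How high is the barrier at each level? What reaction energy does each level give?

From here on, energies are given in electronic energy at B3LYP-D3(BJ)/def2-SVP in the gas phase and a barrier is counted from the separated molecules, unless something else is named.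

I take the shifts first, one functional after another. I start with the first of two levels that share a functional. Set against B3LYP-D3(BJ)/def2-SVP, M06-2X/6-311+G(d,p)//B3LYP-D3(BJ)/def2-SVP raises the barrier, counted from the separated molecules, by 1.8 kcal/mol; both barriers are in electronic energy in the gas phase. Its partner with the other basis set comes next. Set against B3LYP-D3(BJ)/def2-SVP, M06-2X/6-31G(d)//B3LYP-D3(BJ)/def2-SVP moves the barrier, counted from the separated molecules, by 0.0 kcal/mol: the two values count as about the same; both barriers are in electronic energy in the gas phase. I move on to a different functional. Set against B3LYP-D3(BJ)/def2-SVP, PBE0-D3(BJ)/def2-TZVP//B3LYP-D3(BJ)/def2-SVP raises the barrier, counted from the separated molecules, by 2.3 kcal/mol; both barriers are in electronic energy in the gas phase. One more functional remains, again with two basis sets. Set against B3LYP-D3(BJ)/def2-SVP, ωB97X-D/6-311+G(d,p)//B3LYP-D3(BJ)/def2-SVP raises the barrier, counted from the separated molecules, by 2.9 kcal/mol; both barriers are in electronic energy in the gas phase. Now its second basis set. Set against B3LYP-D3(BJ)/def2-SVP, ωB97X-D/def2-SVP//B3LYP-D3(BJ)/def2-SVP moves the barrier, counted from the separated molecules, by 0.1 kcal/mol: the two values count as about the same; both barriers are in electronic energy in the gas phase.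

That settles the shifts. Now the barriers themselves, in the same order. One set of structures, the saddle point and the minima on both sides as optimised at B3LYP-D3(BJ)/def2-SVP, gives a barrier in electronic energy above the separated molecules in the gas phase of 10.4 kcal/mol at B3LYP-D3(BJ)/def2-SVP, 12.2 kcal/mol at M06-2X/6-311+G(d,p), 10.4 kcal/mol at M06-2X/6-31G(d), 12.7 kcal/mol at PBE0-D3(BJ)/def2-TZVP, 13.3 kcal/mol at ωB97X-D/6-311+G(d,p) and 10.5 kcal/mol at ωB97X-D/def2-SVP.

I turn to the reaction energies, in that order again. The calculation gives the step a -18.9 kcal/mol reaction energy in electronic energy between the separate, relaxed molecules of the two sides at B3LYP-D3(BJ)/def2-SVP in the gas phase. Next stands a -25.3 kcal/mol reaction energy in electronic energy between the separate, relaxed molecules of the two sides at M06-2X/6-311+G(d,p)//B3LYP-D3(BJ)/def2-SVP in the gas phase. Then comes a -29.2 kcal/mol reaction energy in electronic energy between the separate, relaxed molecules of the two sides at M06-2X/6-31G(d)//B3LYP-D3(BJ)/def2-SVP in the gas phase. After that I have a -21.0 kcal/mol reaction energy in electronic energy between the separate, relaxed molecules of the two sides at PBE0-D3(BJ)/def2-TZVP//B3LYP-D3(BJ)/def2-SVP in the gas phase. The next entry is a -22.3 kcal/mol reaction energy in electronic energy between the separate, relaxed molecules of the two sides at ωB97X-D/6-311+G(d,p)//B3LYP-D3(BJ)/def2-SVP in the gas phase. I close on a -27.4 kcal/mol reaction energy in electronic energy between the separate, relaxed molecules of the two sides at ωB97X-D/def2-SVP//B3LYP-D3(BJ)/def2-SVP in the gas phase.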